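Let us start with what the forecaster can see. It has the structures, the bonds that change, the level, the medium and the question, and it sees no number from the calculation. On the board we write `N#C[c:8]1[cH:5][cH:9]o[cH:2]1.O=C/[CH:3]=[CH:6]/c1ccco1>>N#C[C:8]1=[CH:5][C@H:9]2O[C@@H:2]1[C@H:3](C=O)[C@H:6]2c1ccco1`.

The step drawn here, read from left to right, is a Diels-Alder reaction.

Partner A is `N#C[c:8]1[cH:5][cH:9]o[cH:2]1`, which bears C2, C5, C8 and C9, and partner B is `O=C/[CH:3]=[CH:6]/c1ccco1`, which bears C3 and C6.

Let us read the drawing. In partner A, C2 and C9 are the two ring carbons bonded to the oxygen, and C8 carries the cyano group. In partner B, C3 carries the formyl group and C6 carries a furan ring. Two bonds form, C9-C6 and C2-C3. C5-C8 rises to a double bond, C9-C5 drops to a single bond, and C8-C2 drops to a single bond. C6-C3 drops to a single bond as well. The oxygen stays on C2 and C9 and ends up as a bridge. We follow the exo path here.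

Now the forecaster's reasoning. The forecaster reasoned that the furan ring of partner A would be a sluggish diene, since it would have to give up its ring stabilisation. It reasoned that the cyano group would make this worse. The forecaster argued that the furan ring on C6 would weaken partner B as an electrophile. Each of these costs should push the barrier up.

Which new bond should run ahead? The forecaster reasoned that the cyano group on C8 would shift the larger orbital coefficient to C9, and that the aldehyde group would make C6 the most electrophilic site. C9-C6 should then be the more advanced bond, and C2-C3 should lag. The forecaster assumed that the furan ring on C6 would resist full approach, and that C9-C6 would stay stretched. The forecaster concluded that the transition state would be central, since the ring's loss would cost energy while the new bonds would still be long.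

Let us turn to the optimised saddle point, which has C9-C6 at 2.36 Å at the transition state. The forecast of 2.20 Å for C9-C6 proved 0.16 Å too short. Across the other gap we find C2-C3 at 1.86 Å, and the forecast of 2.55 Å for C2-C3 proved 0.69 Å too long. For scale, the finished bicycle has C9-C6 at 1.59 Å at the product end of the path and C2-C3 at 1.58 Å.

How far have the bonds come? For this question, by bond order is meant the Wiberg bond order in the IAO basis, by charge the IAO charge, at B3LYP-D3(BJ)/def2-SVP. The saddle point carries a C9-C6 bond order of 0.31 at the transition state and a C2-C3 bond order of 0.59. The bonds of the old ring are on the move as well, with a C5-C8 bond order of 1.46, a C9-C5 bond order of 1.34 and a C8-C2 bond order of 1.14. In partner B we see a C6-C3 bond order of 1.25. C9-C6 has made 34% of its change in bond order, and C2-C3 has made 64% of its change in bond order. On average the two forming bonds stand at 49% of their change in bond order.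

The blind forecast that the transition state would be central holds: the saddle point is central. At the transition state, C2-C3 is further along than C9-C6, with a synchronicity of 0.69 at the transition state. The blind forecast that C9-C6 would be the more advanced bond does not hold. The path runs in one stage, and along the path C2-C3 changes before C9-C6. The motion across the saddle has a single imaginary frequency of 414i cm-1, and of the stretching of the two forming bonds in the imaginary mode, C2-C3 makes up 65%.

Now the energy, and here energies are given in electronic energy at PBE0-D3(BJ)/def2-SVP//B3LYP-D3(BJ)/def2-SVP in the gas phase and a barrier is counted from the separated molecules, unless something else is named. Between the frontier orbitals of the two partners, the gap from the HOMO of partner B to the LUMO of partner A at B3LYP-D3(BJ)/def2-SVP, 5.2 eV, is larger than the gap from the HOMO of partner A to the LUMO of partner B at B3LYP-D3(BJ)/def2-SVP, 4.9 eV. What does it cost to bend the partners into shape, and what do they get back from each other? The 24.6 kcal/mol of electronic energy to distort partner A, the 17.1 kcal/mol of electronic energy to distort partner B and the electronic interaction energy of -21.7 kcal/mol between them add up to the barrier of 20.0 kcal/mol in electronic energy above the separated molecules at B3LYP-D3(BJ)/def2-SVP in the gas phase. Across the whole step we have a reaction energy of -10.8 kcal/mol at PBE0-D3(BJ)/def2-SVP//B3LYP-D3(BJ)/def2-SVP in the gas phase, in electronic energy, between the separate, relaxed molecules of the two sides.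

How high is the pass itself? The climb comes out as a 15.9 kcal/mol barrier at PBE0-D3(BJ)/def2-SVP//B3LYP-D3(BJ)/def2-SVP in the gas phase, in electronic energy, above the separated molecules. The blind forecast of 24.0 kcal/mol for the barrier in electronic energy above the separated molecules at PBE0-D3(BJ)/def2-SVP//B3LYP-D3(BJ)/def2-SVP in the gas phase proved 8.1 kcal/mol too high.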